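Let us put the two reactants side by side and read what hangs on the reacting atoms. The amino member is `C=[C:5]=[CH:9][C:6](N)(N)[OH:2]`, the hydrogen member is `C=[C:5]=[CH:9][CH:6](N)[OH:2]`. In both, O2 is the oxygen of a hydroxyl group on the saturated carbon C6, C6 is bonded to C9, and C9 is bonded to the central allene carbon C5. In the products, `C=[C:5]([OH:2])[CH:9]=[C:6](N)N` and `C=[C:5]([OH:2])/[CH:9]=[CH:6]\N`, the hydroxyl group sits on C5. Between reactant and product C5-O2 forms and C6-O2 breaks, and the four atoms O2, C6, C9 and C5 make up the ring at the saddle point. The one change sits directly on C6, an atom whose bond to oxygen breaks: C6 carries two amino groups in one member, one amino group and a hydrogen in the other.

What would one say from the drawings alone? The forecaster reasoned that C6 would take on positive character as the oxygen detaches, and that O2 would carry negative character. It reasoned that a second nitrogen lone pair should share that positive character at C6. The forecaster also thought that the carbon-oxygen bond at C6 would be weakened in the diamino reactant by the donor lone pairs, so that it should be easier to stretch. With a single donor, the forecaster argued, the transition state should sit up the scale.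

Now we need energies, and the convention for them is this: unless something else is named, an energy here is an electronic energy at B3LYP-D3/TZVP in the gas phase, and a barrier is counted from the reactant as the data set optimised it on its own. The energies are the RGD1 data set's own, at B3LYP-D3/TZVP; the set assigned each saddle point to its reaction with a trained classifier and reports no path followed from any of them at a DFT level; bond orders and charges are ours, at B3LYP-D3(BJ)/def2-SVP on the data set's geometries. For the pair, the calculation gives that the barrier in electronic energy at B3LYP-D3/TZVP in the gas phase (above the reactant as the data set optimised it on its own) of the amino member lies 9.9 kcal/mol below that of the hydrogen member. On which member it is: the blind forecast that the amino member would have the lower barrier holds: the barrier in electronic energy at B3LYP-D3/TZVP in the gas phase (above the reactant as the data set optimised it on its own) for the amino member, 43.0 kcal/mol, is lower than that for the hydrogen member, 52.9 kcal/mol. On the size of the gap: the blind forecast of 9.0 kcal/mol for the gap by which the amino member would lie below the other, both barriers taken in electronic energy at B3LYP-D3/TZVP in the gas phase (above the reactant as the data set optimised it on its own), came out 0.9 kcal/mol too small, which counts as a hit.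

Next we look at each saddle point, and for that we need a word on the quantities: the bond orders are of Wiberg's kind, in the IAO basis and the charges are IAO charges, at B3LYP-D3(BJ)/def2-SVP on the data set's geometries. The changed group stands on C6. We ask about C6-O2 to begin with, and the calculation gives that the share of its change in bond order that C6-O2 has made at the transition state of the amino member, 68%, is larger than that at the transition state of the hydrogen member, 50%. Then the bond to the allene carbon, where the share of its change in bond order that C5-O2 has made at the transition state of the amino member, 35%, is smaller than that at the transition state of the hydrogen member, 51%. Within the hydrogen member alone, at the transition state of the hydrogen member, C5-O2 and C6-O2 are about equally far along. On the position of the saddle point, the transition state is central in both members.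

Where do the two products lie in energy? According to the calculation, the reaction energy in electronic energy at B3LYP-D3/TZVP in the gas phase (between the molecules of the two sides, each as the data set optimised it on its own) for the hydrogen member, -22.2 kcal/mol, and that for the amino member, -22.6 kcal/mol, are about the same.

That leaves the charges on the reacting atoms. At the carbon that carries the changed group, the calculation finds that the charge on C6 at the transition state of the hydrogen member, 0.19 e, is more negative than that at the transition state of the amino member, 0.39 e. At the allene carbon, the charge on C5 at the transition state of the amino member, 0.17 e, is more negative than that at the transition state of the hydrogen member, 0.20 e. At the oxygen, the charge on O2 at the transition state of the amino member, -0.73 e, is more negative than that at the transition state of the hydrogen member, -0.54 e. Does the charge on O2 go along with the barrier in this pair?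

In this pair the lower barrier in electronic energy at B3LYP-D3/TZVP in the gas phase goes with the more negative charge on O2 at the transition state.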